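Bonds to make and break, off the drawing `[CH:5]#[N+:9][CH2-:1].COC(OC)[C:3]#[C:6]C>>COC(OC)[C:3]1=[C:6](C)[CH2:1][N:9]=[CH:5]1`: C5-C3 and C1-C6 form, and nothing breaks. The step drawn here, read from left to right, is a 1,3-dipolar cycloaddition of a nitrile ylide to an alkyne. The ylide `[CH:5]#[N+:9][CH2-:1]` is a three-atom chain: C5 carries one hydrogen and a triple bond to N9, N9 carries the formal plus charge, and C1 is a methylene end with the formal minus charge. The alkyne `C[C:6]#[C:3]C(OC)OC` has its triple bond between C3 and C6. C3 bears a carbon with two methoxy groups and one hydrogen; C6 bears a methyl group. The regiochemistry as drawn puts C5 on the alkyne carbon with the dimethoxymethyl group and C1 on the alkyne carbon with the methyl group. The product `COC(OC)[C:3]1=[C:6](C)[CH2:1][N:9]=[CH:5]1` has a new five-membered ring of C3, C6, C1, N9 and C5. In that ring C3-C6 is a double bond, N9 is doubly bonded to C5, C1 is a methylene between N9 and C6, and the formal charges are gone. Both barriers are electronic energies in the gas phase, counted from the separated molecules, on geometries from B3LYP-D3(BJ)/def2-SVP. From M06-2X/def2-TZVP to ωB97M-V/def2-TZVP this step's barrier goes from 9.6 kcal/mol to 9.1 kcal/mol: by -0.5 kcal/mol. For that change the class's median is -0.4 kcal/mol over 143 steps computed alike; eight of ten lie between -0.7 kcal/mol and 0.0 kcal/mol; this step lies inside that span. The class's median move is small, -0.4 kcal/mol, so it is the allowance that counts; take the barrier at M06-2X/def2-TZVP of a next step computed alike and add the median of its class; the barrier at ωB97M-V/def2-TZVP should lie within 0.4 kcal/mol of that: it held in eight of ten or more of these steps. Taken as it is, this step's barrier at M06-2X/def2-TZVP misses the one at ωB97M-V/def2-TZVP by 0.5 kcal/mol; the class's median added gives a sum of 9.2 kcal/mol, 0.1 kcal/mol away: within the allowance. The 143 steps counted include this step.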